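`c1cc([C:8]2=[CH:6][CH:9]=[CH:3][CH2:4][S:7]2)co1`

A furan ring sits on C8, the ring carbon bonded to S7. On the other side of S7 lies C4, a saturated methylene carbon next to C3. The step as drawn is `c1cc([C:8]2=[CH:6][CH:9]=[CH:3][CH2:4][S:7]2)co1>>c1cc([C:8](=[S:7])/[CH:6]=[CH:9]\[CH:3]=[CH2:4])co1`.

As drawn, from left to right, this step is a six-electron ring opening of a 2H-thiopyran, in which the bond from sulfur to the saturated ring carbon breaks, to an open-chain thiocarbonyl compound with a cis middle double bond.

Which bonds change in the drawing? S7-C4 breaks. S7-C8, C4-C3 and C9-C6 each rise to a double bond, and C3-C9 and C6-C8 each drop to a single bond.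

Where should the open form lie relative to the ring? The forecaster reasoned that the carbon-sulfur pi bond gained would be weak beside the carbon-sulfur sigma bond lost. It concluded that the open form should lie uphill. It thought that conjugation of the thiocarbonyl with the furan ring and the diene should ease that cost somewhat.

How hard should the opening be? The forecaster reasoned that the sulfur lone pairs and the long carbon-sulfur bond should make the saddle point reachable. It expected the climb to the open form to raise the barrier.

How high is the barrier? Energies are given in electronic energy at ωB97M-V/def2-TZVP//B3LYP-D3(BJ)/def2-SVP in the gas phase and a barrier is counted from the reactant at its lowest located minimum, unless something else is named. The calculation gives a barrier of 33.0 kcal/mol at ωB97M-V/def2-TZVP//B3LYP-D3(BJ)/def2-SVP in the gas phase, in electronic energy, above the reactant at its lowest located minimum. On the height of the climb, the blind forecast of 32.0 kcal/mol for the barrier in electronic energy above the reactant at its lowest located minimum at ωB97M-V/def2-TZVP//B3LYP-D3(BJ)/def2-SVP in the gas phase was 1.0 kcal/mol too low, which counts as a hit.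

What happens to that number from one kind of energy to the next? First in line is a barrier of 31.7 kcal/mol at ωB97M-V/def2-TZVP//B3LYP-D3(BJ)/def2-SVP in the gas phase, in electronic energy with zero-point energy, above the reactant at its lowest located minimum. Next comes a barrier of 31.7 kcal/mol at ωB97M-V/def2-TZVP//B3LYP-D3(BJ)/def2-SVP in the gas phase, in enthalpy, above the reactant at its lowest located minimum. Free energy brings a barrier of 31.5 kcal/mol at ωB97M-V/def2-TZVP//B3LYP-D3(BJ)/def2-SVP in the gas phase, in free energy (harmonic, 1 atm), above the reactant at its lowest located minimum.

The treatment of low modes after Grimme gives each vibration an entropy between that of a harmonic oscillator and that of a free rotor, closer to the rotor the softer the vibration, and it leaves zero-point energy and enthalpy harmonic. With that treatment the step shows a barrier of 31.6 kcal/mol at ωB97M-V/def2-TZVP//B3LYP-D3(BJ)/def2-SVP in the gas phase, in free energy (low modes after Grimme, 1 atm), above the reactant at its lowest located minimum. Under the other standard state stand a barrier of 31.5 kcal/mol at ωB97M-V/def2-TZVP//B3LYP-D3(BJ)/def2-SVP in the gas phase, in free energy (harmonic, 1 M), above the reactant at its lowest located minimum and a barrier of 31.6 kcal/mol at ωB97M-V/def2-TZVP//B3LYP-D3(BJ)/def2-SVP in the gas phase, in free energy (low modes after Grimme, 1 M), above the reactant at its lowest located minimum.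

From where is the climb counted? The path has a starting point of its own, and from it the calculation reports a barrier of 33.0 kcal/mol at ωB97M-V/def2-TZVP//B3LYP-D3(BJ)/def2-SVP in the gas phase, in electronic energy, above the minimum at the reactant end of the path.

Where does the step lead? The path carries a 26.2 kcal/mol reaction energy at ωB97M-V/def2-TZVP//B3LYP-D3(BJ)/def2-SVP in the gas phase, in electronic energy, between the minima at the two ends of the path. The same path shows a 20.8 kcal/mol reaction energy at B3LYP-D3(BJ)/def2-SVP in the gas phase, in electronic energy, between the minima at the two ends of the path. The opening has a 20.1 kcal/mol reaction energy at ωB97M-V/def2-TZVP//B3LYP-D3(BJ)/def2-SVP in the gas phase, in electronic energy, between the reactant and the product, each at its lowest located minimum. The blind forecast of 12.0 kcal/mol for the reaction energy in electronic energy between the reactant and the product, each at its lowest located minimum at ωB97M-V/def2-TZVP//B3LYP-D3(BJ)/def2-SVP in the gas phase was 8.1 kcal/mol too low.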